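`N[CH:4]([CH:5]=O)[C:9](=O)[OH:7]`

The bonds of this step change in a ring of four reacting atoms at the saddle point, C4, C5, O7 and C9, and the reaction as drawn is `N[CH:4]([CH:5]=O)[C:9](=O)[OH:7]>>N[CH:4]=[C:9]=O.O=[CH:5][OH:7]`. A carbon-oxygen bond forms, a carbon-carbon bond breaks, a carbon-oxygen bond breaks and a carbon-carbon single bond becomes a double bond: this pattern the step shares with the other members of its class, steps that start from one molecule, all from two public data sets, all recomputed at one level. In the steps of one class the same bonds change and the same ones share an atom; the members have at most 10 non-hydrogen atoms.

The reactant is one open-chain molecule with three carbons in its chain, an amino acid that has an aldehyde group on its alpha carbon. C4, the middle carbon, bears the amino group and one hydrogen and is bonded to the aldehyde carbon C5 and the carboxyl carbon C9. C5 bears one hydrogen and a doubly bonded oxygen. C9 bears a doubly bonded oxygen and the hydroxyl oxygen O7. C5-O7 forms between the aldehyde carbon and the hydroxyl oxygen. C4-C5 breaks, and C9-O7 breaks. C4-C9 rises to a double bond. Two molecules result from the one. In formic acid, `O=[CH:5][OH:7]`, C5 now bears O7. In the aminoketene, `N[CH:4]=[C:9]=O`, C4 and C9 share the new double bond, and C9 bears one oxygen.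

In this class one molecule passes through the saddle point; its barriers here are measured from the minimum at the reactant end of the path, at B3LYP-D3(BJ)/def2-SVP, gas phase, on that level's own geometries and harmonic frequencies. Vibrations keep half a quantum each even at absolute zero: the zero-point energy; its change on the way to the saddle point goes into the barrier. In electronic energy the barrier is 65.3 kcal/mol, with zero-point energy 63.6 kcal/mol: this step's correction comes to -1.7 kcal/mol. Over 325 counted steps of the class: a median correction of -3.1 kcal/mol, -4.3 kcal/mol to -2.0 kcal/mol for four in five; this step's correction lies over that range. With only the electronic barrier of a further step in hand: take off 3.1 kcal/mol, keep 1.2 kcal/mol as margin; at least four of five counted steps lay inside. Applied here the rule yields 62.2 kcal/mol, the calculation 63.6 kcal/mol; that leaves 1.4 kcal/mol, which is outside the margin.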